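What barrier does the step `C[S@@:1]([CH2:9][CH:8]=[CH2:7])=[N:2]S(=O)(=O)c1cccc(F)c1>>C[S:1][N:2](S(=O)(=O)c1cccc(F)c1)[CH2:7][CH:8]=[CH2:9]` have, how long are its changing bonds at the transition state, and where on the path does that transition state lie?

Only the structures, the bonds that change, the level and the medium were open to the forecaster; no number of the calculation was open to the forecaster. The step drawn here, read from left to right, is a [2,3] rearrangement of an allyl sulfilimine to an N-allyl sulfenamide. The structures can be read as follows. In the reactant, S1 bears a methyl group, a double bond to N2 and the allyl chain through C9. C9 is the methylene end bound to sulfur, C8 is the middle carbon and C7 is the terminal alkene carbon. N2 carries the sulfonyl group with its fluorinated aryl ring. In the product, N2 bears the allyl chain through C7, the sulfonyl group and a single bond to S1, while S1 keeps its methyl group. C9-S1 breaks and C7-N2 forms. C7-C8 drops to a single bond and C8-C9 rises to a double bond.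

The forecaster reasoned that the sulfonyl group would pull electron density out of N2. It reasoned that N2 would then be a weaker nucleophile and that the barrier should rise somewhat. The forecaster argued that the same group should also stabilize the developing product. The forecaster assumed that the fluorine on the remote ring and the methyl on sulfur would be spectators. The forecaster concluded that the free-energy barrier should stay within thermal reach.

For the geometry, the forecaster thought that C9-S1 would be long and soft and would stretch a good deal at the transition state. It reasoned that C7-N2 should be shorter at its equilibrium and should remain the shorter of the two partial bonds at the saddle. The forecaster expected the two bonds to change fairly synchronously. The forecaster pictured both partial bonds near the middle of their extension. It concluded that the transition state would be central.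

Now the calculation, and the energies come first. Unless the sentence names something else, read every energy as free energy (low modes after Grimme, 1 M) at B3LYP-D3(BJ)/def2-TZVP on geometries from B3LYP-D3(BJ)/def2-SVP in the gas phase and every barrier as measured from the minimum at the reactant end of the path. The climb comes out as an 18.2 kcal/mol barrier above the minimum at the reactant end of the path, in free energy (low modes after Grimme, 1 M) at B3LYP-D3(BJ)/def2-TZVP//B3LYP-D3(BJ)/def2-SVP in the gas phase. The blind forecast of 22.0 kcal/mol for the barrier in free energy (low modes after Grimme, 1 M) above the minimum at the reactant end of the path at B3LYP-D3(BJ)/def2-TZVP//B3LYP-D3(BJ)/def2-SVP in the gas phase turned out 3.8 kcal/mol too high. Across the whole step the calculation has a -14.3 kcal/mol reaction energy between the minima at the two ends of the path, in free energy (low modes after Grimme, 1 M) at B3LYP-D3(BJ)/def2-TZVP//B3LYP-D3(BJ)/def2-SVP in the gas phase.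

The geometry comes next. On the sulfur side the optimised structures have C9-S1 measuring 1.88 Å at the reactant end of the path and C9-S1 measuring 2.42 Å at the transition state. The forecast of 2.30 Å for C9-S1 turned out 0.12 Å too short, which counts as a hit. Then comes the nitrogen side, with C7-N2 measuring 1.47 Å at the product end of the path and C7-N2 measuring 2.40 Å at the transition state. The forecast of 2.20 Å for C7-N2 turned out 0.20 Å too short.

By bond order is meant the Wiberg bond order in the IAO basis, by charge the IAO charge, at B3LYP-D3(BJ)/def2-SVP. How far have the bonds come at the saddle point? The two bonds that form and break stand at C7-N2 with a bond order of 0.24 at the transition state and C9-S1 with a bond order of 0.41. The two carbon-carbon bonds of the allyl chain stand at C7-C8 with a bond order of 1.58 and C8-C9 with a bond order of 1.40.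

What do the charges on the reacting atoms do? For sulfur the calculation sets a charge of 0.87 e on S1 at the reactant end of the path beside a charge of 0.58 e on S1 at the transition state. The same comparison for nitrogen gives a charge of -0.95 e on N2 at the reactant end of the path beside a charge of -0.84 e on N2 at the transition state. At the methylene end that leaves sulfur, the pair is a charge of -0.36 e on C9 at the reactant end of the path and a charge of -0.26 e on C9 at the transition state. At the carbon that binds nitrogen, the pair is a charge of -0.26 e on C7 at the reactant end of the path and a charge of -0.21 e on C7 at the transition state.

What remains is the course of the step along the path. The path has a single stage. Along the path C9-S1 changes before C7-N2. C7-N2 has covered 25% of the way to its product bond order at the transition state. C9-S1 has covered 51% of the way to its product bond order. The two forming and breaking bonds have made 38% of their change in bond order on average. As a single measure of the two bonds, the step has a synchronicity of 0.65 at the transition state. The two bonds change less synchronously than the forecaster expected.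

That leaves the place of the saddle on the path. The blind forecast that the transition state would be central does not hold: the transition state is early.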